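`CC(=O)[N-:3]/[N+:9](C)=[N:6]/C(F)(F)F.C[C:4]#[CH:7]`

N6-C7 and N3-C4 are the two bonds to make in `CC(=O)[N-:3]/[N+:9](C)=[N:6]/C(F)(F)F.C[C:4]#[CH:7]>>CC(=O)[N:3]1[N:9](C)[N:6](C(F)(F)F)[CH:7]=[C:4]1C`. The step drawn here, read from left to right, is a 1,3-dipolar cycloaddition of an azimine to an alkyne.

Partners, for later me. `CC(=O)[N-:3]/[N+:9](C)=[N:6]/C(F)(F)F` is the azimine, and its reacting part is a chain of three nitrogens: N3, N9 and N6. N3 is the end nitrogen with the formal negative charge, and it carries an acetyl group. N9 is the central nitrogen, with the formal positive charge and a methyl group. N6 is the far end of the chain, double-bonded to N9, and it carries a trifluoromethyl group. `[CH:7]#[C:4]C` is propyne: C4 is the internal alkyne carbon, with the methyl group, and C7 is the terminal carbon, with its hydrogen.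

Keep the pairing straight. The nitrogen with the trifluoromethyl group, N6, bonds to the hydrogen-bearing carbon, C7. The nitrogen with the acetyl group, N3, bonds to the methyl-bearing carbon, C4. The swapped pairing is a different product, and it isn't the one drawn here.

Nothing is drawn as breaking outright. N6-N9 drops to a single bond, and the triple bond C7-C4 ends up as a double bond. N3-N9 is drawn single on both sides of the arrow. At the saddle point the reacting atoms form a ring of five atoms.

New in `CC(=O)[N:3]1[C:4](C)=[CH:7][N:6](C(F)(F)F)[N:9]1C` is a five-membered ring of three nitrogens and two carbons, closed by N6-C7 and N3-C4, and the formal charges on N3 and N9 are gone. Around that ring, N3 bears the acetyl group, N9 the methyl group, N6 the trifluoromethyl group, C4 its methyl group and C7 its hydrogen.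

Barriers from the separated molecules, in electronic energy, in the gas phase, on geometries optimised at B3LYP-D3(BJ)/def2-SVP. +5.4 kcal/mol: by so much this step's barrier moves from B3LYP-D3(BJ)/def2-SVP, 7.3 kcal/mol, to B3LYP-D3(BJ)/def2-TZVP, 12.7 kcal/mol. Eight of ten of the 255 steps of its class computed alike show a move between +3.7 kcal/mol and +6.3 kcal/mol, with a median of +5.2 kcal/mol: this step lies inside that span. A next step of this class computed alike: its barrier at B3LYP-D3(BJ)/def2-SVP plus the class's median, give or take 1.5 kcal/mol, is what to expect at B3LYP-D3(BJ)/def2-TZVP: it held in eight of ten or more of these steps. For this step too the sum came within the allowance: 12.5 kcal/mol, 0.2 kcal/mol from its barrier at B3LYP-D3(BJ)/def2-TZVP.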